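The forecaster could see the drawn structures, the list of bonds that change, and the method to be used; it saw no energy, no length and no bond order. The whole step is `O=[C:4]1[O:6][CH2:5]C[NH:1]1>>[H][H].O=[C:4]=[N:1]C[CH:5]=[O:6]`. The reactant `O=[C:4]1[NH:1]C[CH2:5][O:6]1` is a ring of five atoms holding a carbonyl carbon, C4, between a nitrogen, N1, and an oxygen, O6. Between the drawn pictures the bonds C5-H5, N1-H1 and C4-O6 break, and the bond H1-H5 forms. The products are dihydrogen and `O=C=NCC=O`, which carries an isocyanate group on one side and an aldehyde group on the other. The reacting atoms form a ring of six atoms at the saddle point.

The forecaster reasoned that losing dihydrogen in this manner should be costly, since two strong bonds to hydrogen would have to be weakened at once. It thought that the nitrogen lone pair would push toward the carbonyl group and help O6 leave C4, and that the ring oxygen would give H5 some hydride character. Even with that help the forecaster expected a very high barrier, since it judged the reactant to be a stable ring with nothing to release that would repay the bonds being lost. For the geometry, the forecaster expected C4-O6 to be strongly stretched, since it thought the ring would have to open for the isocyanate group to take shape. It expected C5-H5 to be only moderately stretched, with H5 handed toward H1. The forecaster judged that breaking and forming would be roughly in balance, so it guessed a central transition state.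

Now the geometry from the calculation. In the reactant it gives a C5-H5 distance of 1.09 Å in the reactant as the data set optimised it and a C4-O6 distance of 1.38 Å. The saddle point shows H1-H5 at 0.98 Å and C5-H5 at 1.55 Å and C4-O6 at 1.75 Å and N1-H1 at 1.48 Å at the transition state. For how much of each bond remains a definition is needed: the bond orders are of Wiberg's kind, in the IAO basis and the charges are IAO charges, at B3LYP-D3(BJ)/def2-SVP on the data set's geometries. The calculation then gives a bond order of 0.41 for C5-H5 at the transition state and a bond order of 0.54 for C4-O6. On the four bonds as a group: the four forming and breaking bonds have made 52% of their change in bond order on average.

The energies need a convention as well: barriers are counted from the reactant as the data set optimised it; unless something else is named they are given in electronic energy, in the gas phase, at B97-D3/def2-mSVP. The energies at B97-D3/def2-mSVP are those of the data set of Grambow, Pattanaik and Green; the set checked that the motion of the imaginary mode fits the bonds that change and reports no path followed down from the saddle point; bond orders, charges and any energy named at B3LYP-D3(BJ)/def2-SVP are ours, on the data set's geometries. The calculation gives a 79.8 kcal/mol barrier in electronic energy at B97-D3/def2-mSVP in the gas phase (above the reactant as the data set optimised it). For the two sides it gives a reaction energy of 29.2 kcal/mol in electronic energy at B97-D3/def2-mSVP in the gas phase (between the two sides as the data set optimised them). The way back, dihydrogen adding again to the open chain, has a reverse barrier of 50.6 kcal/mol in electronic energy at B97-D3/def2-mSVP in the gas phase (above the products as the data set optimised them together, as one complex).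

That leaves the four guesses, item by item. On the height of the barrier: the blind forecast of 70.0 kcal/mol for the barrier in electronic energy at B97-D3/def2-mSVP in the gas phase (above the reactant as the data set optimised it) came out 9.8 kcal/mol too low. On the look of the saddle point: the blind forecast that the transition state would be central holds: the transition state is central. On the bond from carbon to the leaving hydrogen: the blind forecast of 1.45 Å for C5-H5 at the transition state came out 0.10 Å too short, which counts as a hit. On the ring bond that opens: the forecast of 1.95 Å for C4-O6 came out 0.20 Å too long.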